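Which bonds have to be made and broken in `c1([c:5]c(cc(c1)-c1ccc(C(NCc2ccccc2)=O)cc1)C(C)(C)C)OC[CH:9]=[CH2:8]>>c1cc(ccc1C(NCc1ccccc1)=O)-c1cc(C(C)(C)C)[c:5]2[C@@H:9]([CH2:8])COc2c1`? One bond has to form, C9-C5, and it closes a new ring. C8-C9, drawn double in the reactant, drops to a single bond. The drawing shows nothing that breaks outright.

What sits on and around these atoms? C5 is the ring carbon with the unpaired electron, flanked by the carbon bearing the tert-butyl group and the carbon bearing the oxygen of the allyl chain. One methylene group links that oxygen to C9. C9 is the inner alkene carbon of the chain, and C8 is its terminal carbon, which carries the unpaired electron in the product as drawn. As drawn, the step is an attack of an aryl radical on an allyl group that makes a five-membered ring.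

A sceptic needs three things that the drawing cannot supply. How close are C9 and C5 in the transition state? How much has C8-C9 changed there? And what does the step cost in energy?

Take the alkene of the reactant, which has C8-C9 of length 1.32 Å at the reactant end. The transition state has C9-C5 measuring 2.28 Å at the saddle point and a C8-C9 distance of 1.35 Å in the transition structure. The optimised product has C9-C5 of length 1.54 Å in the path's last minimum and a C8-C9 distance of 1.48 Å at the product end.

Distances leave the energy open, and the energy comes next. For what follows, barriers count from the minimum on the reactant side, as gas-phase free energy (298 K, 1 atm, low modes after Grimme). The neural network potential OrbMol v2 provided both geometries and energies. How high is the climb to the transition state? The calculation returns a barrier of 3.5 kcal/mol. And where does the step come out? It comes with a reaction energy of -26.8 kcal/mol, between the path's two minima. A single starting conformer stands behind the barrier. The potential was trained to match ωB97M-V/def2-TZVPD.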